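`C[N:2]=[N+:8]=[N-:1].C[C:3](C1CC1)=[CH2:9]>>C[N:2]1[N:8]=[N:1][C@:3](C)(C2CC2)[CH2:9]1`

`C[N:2]=[N+:8]=[N-:1].C[C:3](C=O)=[CH2:9]>>C[N:2]1[N:8]=[N:1][C@:3](C)(C=O)[CH2:9]1`

The two reactions drawn here belong to one class: read from left to right, each is a 1,3-dipolar cycloaddition of an azide to an alkene.

The single change between the two structures stands on C3: the cyclopropyl member carries a cyclopropyl group there, a saturated ring of three carbons, and the formyl member carries a formyl group, a carbon with one hydrogen and a double bond to oxygen. The partner of each alkene is the same molecule, methyl azide, a chain of three nitrogens in which N2 bears a methyl group, N8 in the middle carries the formal positive charge and N1 at the end carries the formal negative charge. In each alkene, C9 is a terminal methylene carbon doubly bonded to C3, and C3 also bears a methyl group. In both reactions two bonds form, N2-C9 and N1-C3. C9-C3 drops to a single bond, and N2-N8 drops to a single bond. No link between two atoms is severed. The varied group sits directly on a reacting atom, C3, which receives the new bond to N1; the group's own bonds stay as drawn. Each product is a triazoline, a five-membered ring of N2, N8, N1, C3 and C9, with a methyl group on N2. In it C3 is a stereocentre bearing N1, C9, a methyl group and the cyclopropyl or formyl group.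

Both levels use one set of geometries, optimised at B3LYP-D3(BJ)/def2-SVP; for either member a barrier is the height above the separated molecules; at 1.0 kcal/mol or less a gap counts as too close to call; the kind of energy and the medium stay the same throughout: electronic energy, in the gas phase.

At B3LYP/def2-SVP the calculation gives 22.2 kcal/mol for the cyclopropyl member and 18.7 kcal/mol for the formyl member; the formyl member's is the lower by 3.5 kcal/mol.

The cyclopropyl member's barrier stands at 15.4 kcal/mol and the formyl member's at 12.2 kcal/mol at B3LYP-D3(BJ)/def2-SVP, a gap of 3.2 kcal/mol with the formyl member as the lower.

Going from B3LYP/def2-SVP to B3LYP-D3(BJ)/def2-SVP, the barrier of the cyclopropyl member moves by -6.8 kcal/mol, that of the formyl member by -6.5 kcal/mol: the gap (the formyl member's barrier less the cyclopropyl member's) goes from -3.5 kcal/mol to -3.2 kcal/mol and so moves by 0.3 kcal/mol.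

For the 648 pairs counted in this class, which 640 reactions make up, the same change of level moves a barrier by 7.5 kcal/mol in the median and a pair's gap by 0.6 kcal/mol, sizes without sign; eight of ten gaps move by 1.2 kcal/mol or less; of the 355 pairs whose gap is called at B3LYP/def2-SVP, the order at B3LYP-D3(BJ)/def2-SVP is the same in 294, the reverse in 1 and too close to call in 60; this pair is among those counted.

Where a further pair of the class comes in, carry the gap over from B3LYP/def2-SVP to B3LYP-D3(BJ)/def2-SVP unchanged and allow 1.2 kcal/mol, which covers eight cases of ten; a single barrier is another matter: its median move, 7.5 kcal/mol, is at least twice the gap's, 0.6 kcal/mol; none of these numbers says how accurate either level is.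

For this pair the gap's move is 0.3 kcal/mol: within the 1.2 kcal/mol that covers eight cases of ten; the pair's order holds: the formyl member has the lower barrier at B3LYP/def2-SVP and at B3LYP-D3(BJ)/def2-SVP.

How often such an estimate holds was counted on some computed cases of the class; for further cases it may hold less often.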